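`c1ccc(C[C:2](=[O:5])[N-:8][N+:7]#[C:1]c2ccccc2)cc1`

Which bonds have to be made and broken between left and right, and which atoms do they join: C1-O5, C1-N7, C2-O5, N8-C2? Read them off the reaction as drawn: `c1ccc(C[C:2](=[O:5])[N-:8][N+:7]#[C:1]c2ccccc2)cc1>>c1ccc(C[c:2]2[o:5][c:1](-c3ccccc3)[n:7][n:8]2)cc1`. The step drawn here, read from left to right, is a ring closure of an N-acyl nitrile imine to a 1,3,4-oxadiazole.

Start on the left. What is this molecule? It is an open chain of five reacting atoms, in the order O5, C2, N8, N7, C1. At one end you have the carbonyl group, with C2 double-bonded to O5. C2 also carries a benzyl group, a methylene joined to a phenyl ring, and that methylene stands outside the reacting atoms. N8 is bonded to C2 and bears the formal negative charge. N7 is bonded to N8 and bears the formal positive charge. C1 is triple-bonded to N7 and carries a phenyl group. The two formal charges sit on neighbouring atoms, and the molecule as a whole is neutral.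

What has to happen? O5 and C1 are the two ends of that chain, and C1-O5 forms. Count with me: one bond forms, and none breaks outright. No hydrogen moves and no atom leaves. The other three bonds on your list change their order, and you can see this if you write the product ring with alternating bonds. C2-O5 drops to a single bond. N8-C2 rises to a double bond. C1-N7, triple on the left, is a double bond on the right.

And what is new on the right? It is a five-membered ring, `c1ccc(C[c:2]2[n:8][n:7][c:1](-c3ccccc3)[o:5]2)cc1`, made of O5, two carbons and two nitrogens. C2 still bears the benzyl group, C1 still bears the phenyl group, and neither N7 nor N8 bears a formal charge.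

In this class one molecule passes through the saddle point; level, geometries and harmonic frequencies: B3LYP-D3(BJ)/def2-SVP; an ideal gas, 298.15 K, 1 atm; barriers count from the reactant at its lowest located minimum. A Gibbs free energy of activation adds to the electronic barrier the changes in zero-point energy, thermal enthalpy and, times minus the temperature, entropy. A correction of +0.8 kcal/mol leads from 6.3 kcal/mol in electronic energy to 7.1 kcal/mol in free energy. The entropy term alone comes to +1.8 kcal/mol: a single molecule keeps its translation and nearly all its rotation on the way to the saddle point. In the 97 reactions counted for this class the median correction is +0.8 kcal/mol, four in five from +0.4 kcal/mol to +1.4 kcal/mol; here it lies inside that range. A margin of 0.6 kcal/mol around the electronic barrier plus 0.8 kcal/mol took in at least four in five of these reactions: keep it for a further reaction. Here: 6.3 kcal/mol plus 0.8 kcal/mol makes 7.1 kcal/mol, against 7.1 kcal/mol computed: 0.0 kcal/mol apart, inside the margin.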